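The step is drawn as `C[C:4]1=[C:3](C#N)[C@@H:9]2[CH:5]=[CH:8][C@@:11]1(C#N)[CH2:6][CH2:2]2>>C[c:4]1[c:11](C#N)[cH:8][cH:5][cH:9][c:3]1C#N.[CH2:2]=[CH2:6]`. In the reactant, C9 and C11 are the two bridgeheads, and three bridges of two carbons join them: C3 and C4, C5 and C8, C2 and C6. The bridgehead C11 carries a cyano group, whereas the bridgehead C9 carries a hydrogen. Next to C11 stands C4, which bears the methyl group; next to C9 stands C3, which bears the second cyano group. The bridge of C5 and C8 has one hydrogen on each carbon and no other substituent, and the bridge of C2 and C6 consists of two methylene carbons. Two bonds break, C11-C6 and C9-C2, and each joins a bridgehead to a methylene carbon. The two ends of that bridge are thus attached to unlike bridgeheads, one with a cyano group and one with a hydrogen. C2-C6 rises to a double bond, and the bridge leaves as ethene. The six carbons C3, C4, C11, C8, C5 and C9 remain as one ring, in which C4, with its methyl group, lies between the two cyano-bearing carbons C3 and C11.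

The step drawn here, read from left to right, is a retro-Diels-Alder loss of an alkene from a bicyclooctadiene to an arene.

The saddle point and the minima on both sides were optimised at B3LYP-D3(BJ)/def2-SVP, and each other level named below is a single point on those geometries. How high is the barrier at the geometry's own level? What do the two single-point levels, PBE0-D3(BJ)/def2-SVP and then PBE0-D3(BJ)/def2-TZVP, do to that number? And what energy separates the two sides of the reaction at each of the three levels?

The level is B3LYP-D3(BJ)/def2-SVP in the gas phase, the energies are given in electronic energy and a barrier is counted from the reactant at its lowest located minimum, unless something else is named. The shifts come ahead of the barriers themselves. From B3LYP-D3(BJ)/def2-SVP to PBE0-D3(BJ)/def2-SVP//B3LYP-D3(BJ)/def2-SVP the barrier, counted from the reactant at its lowest located minimum, rises by 6.3 kcal/mol; both barriers are in electronic energy in the gas phase. For the second single-point level, from B3LYP-D3(BJ)/def2-SVP to PBE0-D3(BJ)/def2-TZVP//B3LYP-D3(BJ)/def2-SVP the barrier, counted from the reactant at its lowest located minimum, rises by 4.4 kcal/mol; both barriers are in electronic energy in the gas phase.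

Now the barriers themselves, level by level. The calculation gives a barrier of 27.9 kcal/mol above the reactant at its lowest located minimum, in electronic energy at B3LYP-D3(BJ)/def2-SVP in the gas phase. Next comes a barrier of 34.2 kcal/mol above the reactant at its lowest located minimum, in electronic energy at PBE0-D3(BJ)/def2-SVP//B3LYP-D3(BJ)/def2-SVP in the gas phase. The third value is a barrier of 32.3 kcal/mol above the reactant at its lowest located minimum, in electronic energy at PBE0-D3(BJ)/def2-TZVP//B3LYP-D3(BJ)/def2-SVP in the gas phase.

There remain the two sides of the reaction. The calculation arrives at a -0.5 kcal/mol reaction energy between the separate, relaxed molecules of the two sides, in electronic energy at B3LYP-D3(BJ)/def2-SVP in the gas phase. Then comes a 9.8 kcal/mol reaction energy between the separate, relaxed molecules of the two sides, in electronic energy at PBE0-D3(BJ)/def2-SVP//B3LYP-D3(BJ)/def2-SVP in the gas phase. The third level brings a 5.5 kcal/mol reaction energy between the separate, relaxed molecules of the two sides, in electronic energy at PBE0-D3(BJ)/def2-TZVP//B3LYP-D3(BJ)/def2-SVP in the gas phase.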